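Two neighbouring carbons carry the groups that react, one bearing a substituted nitrogen and the other an amino group and a hydroxyl group: `C[N:8](O)[CH:5](C)[CH:7](N)[OH:9]>>C[N:8](O)[CH:7](N)[CH:5](C)[OH:9]`. This step is classed by the bonds that change in it: a carbon-nitrogen bond forms, a carbon-oxygen bond forms, a carbon-nitrogen bond breaks and a carbon-oxygen bond breaks; the other members are steps that start from one molecule, taken from two public data sets and computed anew, that share this pattern. The class takes in which changing bonds share an atom and leaves out all else in a structure; in size the members go up to 9 non-hydrogen atoms.

The reactant is an open chain of three carbons. C5 bears a methyl group, a hydrogen and N8; its neighbour C7 bears a hydrogen, an amino group and the oxygen O9 of the hydroxyl group. N8 carries a methyl group and a hydroxyl group of its own. As drawn, C5 and C7 each have four different substituents, with no configuration specified at either. Of the four bonds that change, C5-N8 breaks and C7-O9 breaks, while C7-N8 forms and C5-O9 forms. Each of the atoms C5, C7, N8 and O9 stands in two of the changing bonds, and the two carbons exchange their heteroatoms. At the saddle point the reacting atoms form a ring of four atoms, running C5, N8, C7, O9. The product is an isomer of the reactant in which C7 bears two nitrogens, the amino group and N8, and C5 bears the methyl group beside the hydroxyl oxygen O9.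

Measured from the minimum at the reactant end of the path, the two barriers share one level, B3LYP-D3(BJ)/def2-SVP, which also gave geometries and harmonic frequencies; the gas counts as ideal, 1 atm, 298.15 K; in this class one molecule passes through the saddle point. The Gibbs free energy of activation is the electronic barrier plus the changes in zero-point energy and thermal enthalpy, plus the entropy term, which is minus the temperature times the change in entropy. For this step the calculation gives 86.3 kcal/mol in electronic energy and 81.0 kcal/mol in free energy: its correction is -5.3 kcal/mol. A lone molecule gives up neither its translation nor much of its rotation on the way up, so the entropy term stays small: -1.5 kcal/mol. Four in five of 104 counted steps of the class show a correction from -5.5 kcal/mol to -2.4 kcal/mol, median -4.1 kcal/mol; this step's correction lies inside that range. With 4.1 kcal/mol taken off, the electronic barrier met the barrier in free energy within 1.7 kcal/mol in at least four of five counted steps; the same serves for a further step of the class. For this step the median correction gives 82.2 kcal/mol, the computed barrier 81.0 kcal/mol: a gap of 1.2 kcal/mol, inside the margin.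

How often such an estimate holds was counted on some computed cases of the class; for further cases it may hold less often.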